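Two groups stand side by side on one benzene ring of the reactant, `[N-:3]=[N+:4]=[N:6][C:5](=O)[c:8]1ccccc1Oc1ccccc1`: C8 carries the carbonyl carbon C5 of an acyl azide, and the ring carbon next to C8 carries a phenoxy group. The labelled step is `O=[C:5]([N:6]=[N+:4]=[N-:3])[c:8]1ccccc1Oc1ccccc1>>[N:3]#[N:4].O=[C:5]=[N:6][c:8]1ccccc1Oc1ccccc1`. The step drawn here, read from left to right, is a Curtius rearrangement.

The reactant holds two benzene rings joined through one ether oxygen, and the acyl azide stands on one of them. C5 has three partners: the carbonyl oxygen, doubly bonded to it, the ring carbon C8, and N6 of the azide. The azide is a chain of three nitrogens, N6, N4 and N3, drawn with a positive formal charge on the middle atom N4 and a negative formal charge on the terminal atom N3. N6 carries no formal charge, and it is bonded singly to C5 and doubly to N4. The phenoxy oxygen is bonded neither to C5 nor to any atom of the azide, and no bond to it changes between the two sides.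

Two bonds break in this step. C8-C5 breaks, so the substituted ring parts from the carbonyl carbon. N6-N4 breaks, so N4 and N3 leave the organic fragment. One bond forms: C8-N6, a new bond between the ring carbon and the nitrogen. In the same step, C5-N6 rises to a double bond and N4-N3 rises to a triple bond.

The organic product, `O=[C:5]=[N:6][c:8]1ccccc1Oc1ccccc1`, is an isocyanate. New in it is the nitrogen N6 on the ring carbon C8, while C5 now bears two double bonds, one to oxygen and one to N6, and has no bond to the ring. The other product is dinitrogen, `[N:3]#[N:4]`, with no formal charge on N4 or N3.

B3LYP-D3(BJ)/def2-SVP for energies, geometries and harmonic frequencies alike, an ideal gas at 298.15 K and 1 atm; in this class one molecule passes through the saddle point, and barriers count from the reactant at its lowest located minimum. Added here are the changes in zero-point energy and thermal enthalpy and the entropy term, which is minus the temperature times the change in entropy. This reaction's barrier: 36.6 kcal/mol in electronic energy, 33.0 kcal/mol in free energy; the correction is -3.6 kcal/mol. The entropy term alone comes to -1.0 kcal/mol: a single molecule keeps its translation and nearly all its rotation on the way to the saddle point. 220 reactions counted for the class: a median correction of -3.6 kcal/mol, four in five between -4.9 kcal/mol and -3.1 kcal/mol; here it lies inside that range. A margin of 1.3 kcal/mol around the electronic barrier less 3.6 kcal/mol took in at least four in five of these reactions: keep it for a further reaction. 36.6 kcal/mol less 3.6 kcal/mol leaves 33.0 kcal/mol; computed: 33.0 kcal/mol; the gap, 0.0 kcal/mol, lies inside the margin. This step's electronic barrier is better taken from ωB97M-V/def2-TZVP, which on the same geometries gives 28.5 kcal/mol.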